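The groups next to the metal come first, and the step shows them: `[Rh+2:3]<-1<-2<-3<-4([O:1]C(=[O:6])C(C)(C)C)(<-[n:4]5c(cc6c(c5-c5cccc[cH:5]5)cc(Cl)cc6)CO)<-[cH]5[cH]1[cH-]4[cH]2[cH]53>>[Rh+2:3]1<-2<-3<-4<-5(<-[n:4]6c(CO)cc7ccc(Cl)cc7c6-c6cccc[c:5]16)(<-[cH]1[cH]2[cH]3[cH]5[cH-]14)<-[O:1]=C([OH:6])C(C)(C)C`. The ligands on Rh3 at the start include cyclopentadienyl and pivalate, and the third neighbour is N4, the ring nitrogen of an isoquinoline. That isoquinoline carries a hydroxymethyl group on one carbon beside N4, the aryl ring holding C5 on the other carbon beside N4, and a chlorine out on its benzo ring. The drawing omits it, but at the start C5 is in contact with Rh3. What happens here is a carbon-hydrogen cleavage at rhodium in which a bound carboxylate takes the hydrogen. By the drawing, Rh3-C5 and H5-O6 form, and C5-H5 breaks. The whole carries one positive charge, and the counterion was left out. Both energies and geometries were obtained with OrbMol v2 (a neural network potential).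

The forecaster worked from the drawing, the kind of step and a note on the starting form, with no number in hand. It reasoned that much of the cost of bringing the aryl ring to the metal had already been paid, that the cationic rhodium acidified C5-H5, and that O6 sat well placed to take H5 through a six-membered arrangement. The bare cyclopentadienyl ring, it thought, allowed a tight saddle with little steric penalty, and the fairly basic pivalate helped. Against that, the biaryl had to flatten somewhat to form the metallacycle, and the hydroxymethyl group might hydrogen-bond to the carboxylate at the start and add a little to the barrier, while the chlorine sat too remote to matter. For the end, it weighed a strong metal-aryl bond against the neutral acid, a weaker ligand than carboxylate, and called the change slightly downhill. At the top it pictured Rh3-C5 as almost formed, C5-H5 as clearly stretched and the proton as mid-transfer.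

OrbMol v2 was fitted to ωB97M-V/def2-TZVPD, and a small network taught at that level on like steps corrected the electronic energies. The start is the form with one arm of the carboxylate free, and the cost of reaching it from the chelate is not counted. Counting starts at the starting form, in gas-phase electronic energy. The calculation puts a 7.5 kcal/mol barrier on this step. A single starting conformer stands behind the barrier. For the barrier the forecast was 11.0 kcal/mol, 3.5 kcal/mol too high. Zero-point energy is missing from the electronic energies, while a hydrogen moves in this step. The end lies 6.9 kcal/mol below the start, and this step carries a return barrier of 14.4 kcal/mol. The guess for the end minus the start, -2.0 kcal/mol, came out 4.9 kcal/mol too high.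

Now the geometry, read along the atoms that move. At the top Rh3-C5 is 2.19 Å; it is 2.54 Å at the outset and 2.02 Å at the finish. The guess for Rh3-C5 in the transition structure, 2.20 Å, lay 0.01 Å too long. C5-H5 is 1.09 Å at the outset and 1.32 Å at the top. The guess for C5-H5 at the transition state, 1.35 Å, turned out 0.03 Å too long. H5-O6 passes from 1.33 Å at the top to 0.98 Å at the finish. At the top the angle C5-H5-O6 comes to 166°. Next, the two atoms that stay on the metal: Rh3-N4 moves from 2.09 Å at the outset to 2.12 Å at the top and to 2.14 Å at the finish, and at the outset Rh3-O1 is 2.03 Å, at the top 2.07 Å, at the finish 2.14 Å. At the finish Rh3, N4, the ring carbon beside N4, the aryl carbon bonded to it and C5 make up a five-membered ring, and the new acid stays on Rh3 through O1. Inside that ring, at the top the angle N4-Rh3-C5 is 78°, at the finish 79°.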